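Start with the bonds, class: in `CC(C)[C:4]#[N+:6][O-:5].OC[C:7]#[CH:9]>>CC(C)[c:4]1[n:6][o:5][cH:9][c:7]1CO`, two bonds form, C4-C7 and O5-C9, and no bond breaks outright. What do you see in the drawing? C4 carries the isopropyl group, N6 sits between C4 and O5, C7 carries the hydroxymethyl group, and C9 is the alkyne end with its hydrogen. C4 is joined to N6, N6 to O5, and C7 to C9, so the two new bonds close a ring of five atoms: C4, N6, O5, C9 and C7. As drawn, from left to right, this step is a 1,3-dipolar cycloaddition of a nitrile oxide to an alkyne.

Now the question for today: how high is the barrier of this step? And when you quote that barrier, which number do you mean? There is one saddle point, so how many values can it have? Let us fix our starting point. Here the level is ωB97M-V/def2-TZVP//B3LYP-D3(BJ)/def2-SVP in the gas phase, energies are told in electronic energy and a barrier is measured from the separated molecules, save where something else is named. For this step, the calculation finds a barrier of 13.6 kcal/mol at ωB97M-V/def2-TZVP//B3LYP-D3(BJ)/def2-SVP in the gas phase, in electronic energy, above the separated molecules.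

What happens when you change the kind of energy? With zero-point energy included, you get a barrier of 14.6 kcal/mol at ωB97M-V/def2-TZVP//B3LYP-D3(BJ)/def2-SVP in the gas phase, in electronic energy with zero-point energy, above the separated molecules. Enthalpy is the next stop, and here you have a barrier of 14.1 kcal/mol at ωB97M-V/def2-TZVP//B3LYP-D3(BJ)/def2-SVP in the gas phase, in enthalpy, above the separated molecules. The enthalpy of activation is the heat content of the saddle point minus that of the separated molecules, with vibrational and thermal terms counted in. As a shift, going from electronic energy to enthalpy at B3LYP-D3(BJ)/def2-SVP in the gas phase moves the barrier, counted from the separated molecules, by 0.5 kcal/mol: the two values count as about the same.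

And free energy? Here the computed value is a barrier of 27.3 kcal/mol at ωB97M-V/def2-TZVP//B3LYP-D3(BJ)/def2-SVP in the gas phase, in free energy (harmonic, 1 atm), above the separated molecules. Seen as a shift, going from electronic energy to free energy (harmonic, 1 atm) at B3LYP-D3(BJ)/def2-SVP in the gas phase raises the barrier, counted from the separated molecules, by 13.7 kcal/mol. Now change the treatment of the low modes, and you have a barrier of 27.6 kcal/mol at ωB97M-V/def2-TZVP//B3LYP-D3(BJ)/def2-SVP in the gas phase, in free energy (low modes after Grimme, 1 atm), above the separated molecules. What about the standard state? With the harmonic treatment, you arrive at a barrier of 25.4 kcal/mol at ωB97M-V/def2-TZVP//B3LYP-D3(BJ)/def2-SVP in the gas phase, in free energy (harmonic, 1 M), above the separated molecules. With the low modes treated as before, the entry is a barrier of 25.7 kcal/mol at ωB97M-V/def2-TZVP//B3LYP-D3(BJ)/def2-SVP in the gas phase, in free energy (low modes after Grimme, 1 M), above the separated molecules.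

Next, keep the geometries and change the level of theory. What do you get? The barrier in electronic energy above the separated molecules in the gas phase, always with the saddle point and the minima on both sides as optimised at B3LYP-D3(BJ)/def2-SVP, comes to 7.9 kcal/mol at B3LYP-D3(BJ)/def2-SVP, 13.6 kcal/mol at B3LYP/6-31G(d), 16.6 kcal/mol at M06-2X/def2-TZVP, 11.8 kcal/mol at PBE0-D3(BJ)/def2-TZVP and 13.6 kcal/mol at ωB97M-V/def2-TZVP. Now compare each against the level of the geometry. For the first comparison, in electronic energy in the gas phase, the change from B3LYP-D3(BJ)/def2-SVP to B3LYP/6-31G(d)//B3LYP-D3(BJ)/def2-SVP raises the barrier, counted from the separated molecules, by 5.7 kcal/mol. For the second, in electronic energy in the gas phase, the change from B3LYP-D3(BJ)/def2-SVP to M06-2X/def2-TZVP//B3LYP-D3(BJ)/def2-SVP raises the barrier, counted from the separated molecules, by 8.7 kcal/mol. For the third, in electronic energy in the gas phase, the change from B3LYP-D3(BJ)/def2-SVP to PBE0-D3(BJ)/def2-TZVP//B3LYP-D3(BJ)/def2-SVP raises the barrier, counted from the separated molecules, by 3.9 kcal/mol.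

Where does the step lead? The step has a reaction energy of -78.1 kcal/mol at ωB97M-V/def2-TZVP//B3LYP-D3(BJ)/def2-SVP in the gas phase, in electronic energy, between the minima at the two ends of the path. The calculation also shows a reaction energy of -73.9 kcal/mol at B3LYP-D3(BJ)/def2-SVP in the gas phase, in electronic energy, between the minima at the two ends of the path.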